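The ring of atoms in which the bonds change is read from the reaction as drawn: `C/[CH:5]=[N+:8](/C)[O-:9].COC(=O)C[C:4](C)=[CH2:3]>>COC(=O)C[C@@:4]1(C)[O:9][N:8](C)[C@H:5](C)[CH2:3]1`. At the saddle point the reacting atoms C3, C4, O9, N8 and C5 form a ring of five atoms, and the transition state is exo. The step drawn here, read from left to right, is a 1,3-dipolar cycloaddition of a nitrone to an alkene. In the nitrone, C5 carries a methyl group and a hydrogen and is doubly bonded to N8, which carries another methyl group, a formal positive charge and O9 with its formal negative charge. In the alkene, the methylene end C3 is doubly bonded to C4, and C4 bears a methyl group and a methylene linked to the ester group. On the right of the arrow, C5-C3 and O9-C4 are new bonds, C5-N8 drops to a single bond, and C3-C4 drops to a single bond.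

The saddle point and the minima on both sides were optimised at B3LYP-D3(BJ)/def2-SVP, and each other level is a single point on those geometries. This discussion concerns this one saddle point. How far does the barrier at B3LYP-D3(BJ)/def2-TZVP stand from the barrier at the geometry's own level? How far at M06-2X/6-311+G(d,p), PBE0-D3(BJ)/def2-SVP and ωB97X-D/def2-SVP? And what are the reaction energies at each of these levels?

Here the level is B3LYP-D3(BJ)/def2-SVP in the gas phase, energies are told in electronic energy and a barrier is measured from the separated molecules, save where something else is named. The shifts come ahead of the barriers themselves. With the functional kept and the basis set exchanged, with B3LYP-D3(BJ)/def2-SVP as the reference, B3LYP-D3(BJ)/def2-TZVP//B3LYP-D3(BJ)/def2-SVP gives a barrier, counted from the separated molecules, that is 7.7 kcal/mol higher, in electronic energy in the gas phase. For another functional and another basis set, with B3LYP-D3(BJ)/def2-SVP as the reference, M06-2X/6-311+G(d,p)//B3LYP-D3(BJ)/def2-SVP gives a barrier, counted from the separated molecules, that is 5.1 kcal/mol higher, in electronic energy in the gas phase. Two other levels keep the basis set and exchange the functional. For the first of them, with B3LYP-D3(BJ)/def2-SVP as the reference, PBE0-D3(BJ)/def2-SVP//B3LYP-D3(BJ)/def2-SVP moves the barrier, counted from the separated molecules, by no more than 0.6 kcal/mol, in electronic energy in the gas phase: the two values count as about the same. For the second, with B3LYP-D3(BJ)/def2-SVP as the reference, ωB97X-D/def2-SVP//B3LYP-D3(BJ)/def2-SVP gives a barrier, counted from the separated molecules, that is 2.8 kcal/mol higher, in electronic energy in the gas phase.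

The barriers themselves stand in the same order of levels, behind the value of the geometry's own level. One set of structures, the saddle point and the minima on both sides as optimised at B3LYP-D3(BJ)/def2-SVP, gives a barrier in electronic energy above the separated molecules in the gas phase of 5.6 kcal/mol at B3LYP-D3(BJ)/def2-SVP, 13.3 kcal/mol at B3LYP-D3(BJ)/def2-TZVP, 10.7 kcal/mol at M06-2X/6-311+G(d,p), 5.0 kcal/mol at PBE0-D3(BJ)/def2-SVP and 8.4 kcal/mol at ωB97X-D/def2-SVP.

Now the reaction energies, in that order again. The calculation assigns the step a reaction energy of -32.5 kcal/mol between the separate, relaxed molecules of the two sides, in electronic energy at B3LYP-D3(BJ)/def2-SVP in the gas phase. With the basis set exchanged, the step has a reaction energy of -23.2 kcal/mol between the separate, relaxed molecules of the two sides, in electronic energy at B3LYP-D3(BJ)/def2-TZVP//B3LYP-D3(BJ)/def2-SVP in the gas phase. With functional and basis set both exchanged, next comes a reaction energy of -36.2 kcal/mol between the separate, relaxed molecules of the two sides, in electronic energy at M06-2X/6-311+G(d,p)//B3LYP-D3(BJ)/def2-SVP in the gas phase. The two levels that keep the basis set give a reaction energy of -39.3 kcal/mol between the separate, relaxed molecules of the two sides, in electronic energy at PBE0-D3(BJ)/def2-SVP//B3LYP-D3(BJ)/def2-SVP in the gas phase and a reaction energy of -39.1 kcal/mol between the separate, relaxed molecules of the two sides, in electronic energy at ωB97X-D/def2-SVP//B3LYP-D3(BJ)/def2-SVP in the gas phase.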